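The one bond to be made in `Brc1ccc([C:4]#[N+:1][N-:9][C:3](c2ccccc2)=[O:5])cc1>>Brc1ccc(-[c:4]2[o:5][c:3](-c3ccccc3)[n:9][n:1]2)cc1` is C4-O5, and no bond has to be broken outright. Three other bonds change their order. C3-O5 drops to a single bond. N9-C3 rises to a double bond. C4-N1 drops from the triple bond of the reactant to a double bond of the ring, taking the ring in the Kekulé drawing in which N9-C3 is also double.

Read along the reactant, the atoms run C4, N1, N9, C3, O5 in an open chain: C4 bears the bromophenyl ring, C3 bears the plain phenyl ring, and O5 is the carbonyl oxygen on C3. The new bond joins the two ends of that chain, so the chain closes on itself. The product as drawn holds a five-membered ring of two carbons, two nitrogens and one oxygen, with an aryl ring on each carbon.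

The formal charges of the reactant stand on the neighbouring nitrogens, plus on N1 and minus on N9, and the product as drawn has none. Electron pairs can be counted round the chain. The lone pair that gives N9 its minus ends up in N9-C3, the double-bond pair of C3-O5 shifts onto O5, a pair of O5 goes into C4-O5, and one pair of C4-N1 shifts onto N1, where it clears the formal plus. This bookkeeping says which bonds differ between the two drawings and nothing about their timing. The nitrogen-nitrogen bond stays single in the drawing, the bromine stays on its ring, and neither aryl ring takes part in these changes. What the drawings leave open is the height of the barrier between them.

No structure was relaxed in a solvent: each number there rests on single points at the gas-phase geometries and is set against the gas phase; energies are electronic, at B3LYP-D3(BJ)/def2-SVP, the barrier counted from the minimum at the reactant end of the path; 0.5 kcal/mol or less counts as about the same. The calculation assigns this ring closure a barrier of 6.3 kcal/mol in the gas phase. Acetonitrile raises the barrier by 1.8 kcal/mol in the conductor-like model and raises it by 1.9 kcal/mol in SMD. Toluene raises the barrier by 1.0 kcal/mol in the conductor-like model and raises it by 1.6 kcal/mol in SMD. In the conductor-like model the barrier comes out 0.8 kcal/mol higher in acetonitrile than in toluene. Charges are IAO charges. The labelled atoms are C4, the carbon bearing the bromophenyl ring; N1 and N9, the nitrogens of the chain; C3, the carbon bearing the phenyl ring; and O5, the carbonyl oxygen of the reactant, and the bonds that change at them are C4-O5, which forms, and N9-C3, C4-N1 and C3-O5, which change their order. At the transition state the labelled atoms bear about as much charge, signs aside, as at the reactant end of the path. In every 100 steps computed alike whose labelled atoms bear about as much charge, signs aside, at the transition state, acetonitrile in the conductor-like model lowers the barrier in 46, raises it in 18 and leaves it about the same in 36: this step belongs to the 18 with the higher barrier; in SMD acetonitrile raises this step's barrier.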